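`CO[C:3]1=[C:2](OC)[C@@H:6](OC(C)=O)[C:1]1=O`

The bonds to account for are C1-C6, C1-C3, C2-C6 and C3-C2, and they stand in the reaction as drawn: `CO[C:3]1=[C:2](OC)[C@@H:6](OC(C)=O)[C:1]1=O>>CO[C:3](/[C:2](OC)=[CH:6]/OC(C)=O)=[C:1]=O`. As drawn, from left to right, this step is an electrocyclic ring opening of a cyclobutenone to a vinylketene.

The reactant has a four-membered ring made of carbon atoms alone. Read round the drawing, C1 is the carbonyl carbon and is joined to both C3 and C6. C3 is double-bonded to C2, and C2 is joined to C6, whose remaining ring bond goes to C1. The product has no ring among these atoms: they form an open chain, running C1, C3, C2, C6, with the oxygen of the original carbonyl group still on C1.

Of the four bonds named, C1-C6 alone breaks. No connection between two previously unbonded atoms appears anywhere in the step. The other three bonds keep their atoms and change order. C1-C3 rises to a double bond, which gives the ketene unit of the product, with C1 double-bonded to both C3 and its oxygen. C2-C6 rises to a double bond. C3-C2 drops to a single bond. The drawn double bond of the ring is therefore absent from the product, which carries its two carbon-carbon double bonds at C1-C3 and C2-C6.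

The reacting atoms are not alike in what they bear. C1 carries nothing beyond its oxygen. C3 bears a methoxy group, and this group stays on C3, the carbon of the ketene unit that lies next to the chain. C2 bears a second methoxy group. C6 bears one hydrogen and an acetoxy group, attached through oxygen. The bond that breaks thus joins the carbonyl carbon to the carbon with the acetoxy group. C6 is drawn as a stereocentre in the reactant, and in the product it is an alkene carbon, with the configuration of the C2-C6 double bond specified in the drawing. Both methoxy groups and the acetoxy group have the same internal bonds in the two structures.

A bond's progress is the share made of its change in Wiberg bond order from end to end of the path; the energies, electronic, in the gas phase, at B3LYP-D3(BJ)/def2-SVP, count from the minimum at the reactant end of the path. This step's barrier is 24.3 kcal/mol and its reaction energy +18.2 kcal/mol. The saddle point has C1-C6 at 2.28 Å (bond order 0.30). At the saddle point the breaking bond has come 71% of its way; its class, 632 steps computed alike, has a median of 59%, with eight of ten from 56% to 63%: this step lies over the upper end of that span. Up to a reaction energy of -1.5 kcal/mol, their median, these steps make up the half with the lower reaction energies, with saddle points at a median of 58%; the other half at 60%: in this class the bonds have come less far at the saddle points of the steps with the lower reaction energies; this step is of the half with the higher reaction energies. The 87 classes computed alike, cut in three by their median reaction energies: in the most downhill third (-107.9 kcal/mol to -31.5 kcal/mol) the classes' saddle points lie at a median of 27%, in the middle third at 39%, in the third at the uphill end (-9.5 kcal/mol to +39.7 kcal/mol) at 51%; this step's class, at -1.5 kcal/mol, is of the last third; for related steps textbooks know this direction, the more downhill the earlier the saddle point, as the Hammond postulate. Eight of ten or more of the steps of this step's class keep within 4 points of its median; allow for as much on a next step of the class; less far the lower that next step's reaction energy.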